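Question: in `COC(=O)[CH:4]=[N+:7]=[N-:3].O=[N+]([O-])[C:6]1=[CH:8]CCC1>>COC(=O)[C@@H:4]1[N:7]=[N:3][C@@:6]2([N+](=O)[O-])CCC[C@@H:8]12`, how far have the two new bonds come at the transition state, and what does reaching it cost?

As drawn, from left to right, this step is a 1,3-dipolar cycloaddition of a diazo compound to an alkene.

Here, partner A is `COC(=O)[CH:4]=[N+:7]=[N-:3]`, which bears N3, C4 and N7, and partner B is `O=[N+]([O-])[C:6]1=[CH:8]CCC1`, which bears C6 and C8. Reading the drawing, two bonds form, C4-C8 and N3-C6, and they close a new ring of five atoms, C4, N7, N3, C6 and C8, fused to the carbocycle of partner B along C8-C6. C4-N7 drops to a single bond, and so does C8-C6. N7-N3 is drawn double on both sides of the arrow. C4 carries the ester group and one hydrogen, C8 carries one hydrogen, and C6 carries the nitro group, so the two alkene carbons differ, and so do the two ends of partner A that attack them, one a carbon and one a nitrogen. Three questions come from this drawing: do the two new bonds grow evenly, which partner gives electrons, and what does each partner pay to bend?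

The optimised saddle point has C4-C8 at 2.12 Å and N3-C6 at 2.37 Å at the transition state. The finished ring has C4-C8 at 1.54 Å at the product end of the path and N3-C6 at 1.50 Å.

For the progress of each bond, bond orders are Wiberg bond orders in the IAO basis and charges are IAO charges, at B3LYP-D3(BJ)/def2-SVP. The bond order of N3-C6 at the transition state, 0.23, is smaller than that of C4-C8, 0.41. C4-C8 stands at 42% of its change in bond order at the transition state, and N3-C6 stands at 25% of its change in bond order. C4-C8 is further along than N3-C6 at the transition state. The other three bonds of the ring show a C4-N7 bond order of 1.21 at the transition state, a C8-C6 bond order of 1.42 and an N7-N3 bond order of 2.35.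

Where does this point lie between the two ends? On average the two forming bonds stand at 34% of their change in bond order, and this is an early transition state. Is there an intermediate on the way? In the calculation, the path has a single stage.

Which partner gives electrons? Partner A has given up 0.15 e of charge at the transition state, and partner B has taken up 0.15 e of charge at the transition state.

What does the bending cost? For the energies, unless the sentence names something else, read every energy as electronic energy at ωB97M-V/def2-TZVP on geometries from B3LYP-D3(BJ)/def2-SVP in the gas phase and every barrier as measured from the separated molecules. The electronic distortion energy of partner A at B3LYP-D3(BJ)/def2-SVP in the gas phase, 21.9 kcal/mol, is larger than that of partner B, 9.3 kcal/mol. Against that cost stands an electronic interaction energy of -22.5 kcal/mol between the two distorted partners at the transition state at B3LYP-D3(BJ)/def2-SVP in the gas phase.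

How high is the barrier? In the calculation, the barrier in electronic energy above the separated molecules in the gas phase, always with the saddle point and the minima on both sides as optimised at B3LYP-D3(BJ)/def2-SVP, comes to 8.6 kcal/mol at B3LYP-D3(BJ)/def2-SVP, 18.1 kcal/mol at B3LYP/6-31G(d), 8.0 kcal/mol at B3LYP-D3(BJ)/6-31G(d), 11.9 kcal/mol at PBE0-D3(BJ)/def2-TZVP and 13.4 kcal/mol at ωB97M-V/def2-TZVP.

Where does the step end? The calculation arrives at a reaction energy of -32.6 kcal/mol in electronic energy between the separate, relaxed molecules of the two sides at ωB97M-V/def2-TZVP//B3LYP-D3(BJ)/def2-SVP in the gas phase.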